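For `C=C[C:6](C)=[C:4]=O.C[C:1]1=[CH:8]C1>>C=C[C@@:6]1(C)[C:4](=O)[C@@H:8]2C[C@:1]12C`, state which bonds are made, which double bonds drop to a single bond, and what the barrier of this step comes to in two kinds of calculation.

The step drawn here, read from left to right, is a [2+2] cycloaddition of a ketene with an alkene to a cyclobutanone.

Two bonds have to be made, C6-C1 and C4-C8, and the two double bonds C6-C4 and C8-C1 each drop to a single bond. As drawn, nothing breaks outright: every atom stays joined to the neighbours it started with.

The ketene `C=C[C:6](C)=[C:4]=O` has C4 as its central carbon, doubly bonded to C6 on one side and to the oxygen on the other, and bearing no hydrogen. C6 is the substituted end of the ketene and carries two groups, a methyl group and a vinyl group. The carbon-carbon double bond of the vinyl group stands next to C6 and is drawn unchanged on both sides of the reaction.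

The alkene `C[C:1]1=[CH:8]C1` is a methylcyclopropene: a three-membered ring of C1, C8 and one methylene carbon, with the double bond C8-C1 inside the ring. C1 bears a methyl group and no hydrogen, and C8 bears one hydrogen.

The pairing is fixed by the drawn product: C6, the substituted end of the ketene, bonds to C1, the methyl-bearing ring carbon, and C4 bonds to C8, the ring carbon with the hydrogen.

The product `C=C[C@@:6]1(C)[C:4](=O)[C@@H:8]2C[C@@:1]21C` has a new four-membered ring of C6, C4, C8 and C1, a cyclobutanone fused to the three-membered ring along C8-C1. C6 and C1 are now quaternary carbons, and C4 is a ketone carbon.

Both barriers are electronic energies in the gas phase, counted from the separated molecules, on geometries from B3LYP-D3(BJ)/def2-SVP.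

This step's barrier is 15.1 kcal/mol at B3LYP/def2-SVP and 8.3 kcal/mol at B3LYP-D3(BJ)/def2-SVP: it moves by -6.8 kcal/mol.

Over 87 steps of the class, computed alike, that change has a median of -6.1 kcal/mol; its middle eight tenths run from -7.0 kcal/mol to -5.3 kcal/mol: this step lies inside that span.

Add the class's median to a barrier at B3LYP/def2-SVP: in eight of ten or more of these steps the sum lay within 0.9 kcal/mol of the barrier at B3LYP-D3(BJ)/def2-SVP; on a next step of the class allow for as much.

On this step itself 15.1 kcal/mol with the median added gives 9.0 kcal/mol, 0.7 kcal/mol from the 8.3 kcal/mol at B3LYP-D3(BJ)/def2-SVP: within that allowance; with nothing added the two barriers lie 6.8 kcal/mol apart; this step is itself among the 87 steps counted.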